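Take the drawing as it stands: `c1(C[C@@H](O)C2=C[C@@](O)(C(O)=O)C[C@@H](O)[C@@H]2[OH:1])ccccc1.O=[C:4](C)[n+:9]1cn(cc1)C.C([O-:6])(C)=O>>O[C@@]1(C(=O)O)C=C([C@@H]([O:1][C:4](=O)C)[C@@H](C1)O)[C@@H](Cc1ccccc1)O.C([OH:6])(C)=O.c1n(C)c[n:9]c1`. The change drawn is an acyl transfer from an acyl imidazolium ion to an alcohol, with a carboxylate taking the proton.

What can be read from this before any calculation? In the substrate, O1 is a hydroxyl oxygen on a ring carbon, and it carries H1. In the acetyl methylimidazolium, C4 is the acetyl carbon, bonded to N9 of the positively charged ring. O6 is an oxygen of the acetate. In the products, O1 bears the acetyl group, the former H1 sits on O6, and N9 is a neutral ring nitrogen. Two things have to be known: how high the barrier is, and what the changing bonds look like at the saddle point.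

The forecaster had the structures, the changing bonds, the method and the questions, but no number. The forecaster reasoned that the barrier would come from organising the partners, pyramidalising the carbonyl and giving up some electrostatic attraction of the ion pair. Against this, acetate should be a powerful base in the gas phase, so O1 should become highly nucleophilic as H1 leaves. The forecaster concluded that a barrier would remain. The forecaster argued that an alcohol could not bond effectively to the carbonyl carbon while keeping its full proton. H1 should therefore lie closer to O6 than to O1. The forecaster expected O1-C4 to remain clearly longer than a finished bond because it pictured C4 as a highly electrophilic carbon that would give a fairly early heavy-atom transition state.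

A height needs its terms fixed: the zero is the minimum at the start of the path, with gas-phase electronic energy; at the start of the path the molecules form one complex. The origin of both energies and geometries is OrbMol v2 (a neural network potential). The potential mimics ωB97M-V with def2-TZVPD. A small network taught on like steps at the potential's target DFT level adjusted the electronic energies and left the geometries unchanged. How high is the barrier, then? The climb comes out as a barrier of 11.2 kcal/mol. The blind guess of 12.0 kcal/mol for the barrier ended up 0.8 kcal/mol too high. The barrier starts from one conformer and arrangement of the partners, and a lower one is not ruled out.

What of the breaking bonds? Set side by side, the pictures give C4-N9 measuring 1.46 Å at the path's reactant end and C4-N9 measuring 1.52 Å in the transition state. Next to them stand O1-H1 measuring 1.00 Å in the path's first minimum and O1-H1 measuring 1.24 Å in the transition state. How much bonding remains in each at the transition state? GFN2-xTB supplied the Wiberg bond orders. The calculation assigns a bond order of 0.82 for C4-N9 in the transition structure and a bond order of 0.37 for O1-H1.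

Now the forming bonds, O1-C4 and H1-O6. On the far side of the step lies O1-C4 measuring 1.38 Å at the end of the path. The saddle point carries a bond order of 0.41 for O1-C4 in the transition state, with O1-C4 of length 1.86 Å at the saddle. The forecast of 1.80 Å for O1-C4 lay 0.06 Å too short.

What of the new partner of H1? The far side has H1-O6 at 0.98 Å at the path's end. The optimised saddle point shows a bond order of 0.46 for H1-O6 in the transition state, with H1-O6 of length 1.18 Å in the transition state. The forecast of 1.12 Å for H1-O6 came out 0.06 Å too short. The electronic energies hold no zero-point energy, while a hydrogen moves in this step. The drawing leaves out a hydrogen bond from a hydroxyl hydrogen that stays on its atom to an oxygen (two bonds from O6), present at all three points. The drawing leaves out a hydrogen bond from a hydroxyl hydrogen of the substrate that stays on its atom to a carbonyl oxygen of the acetyl methylimidazolium (one bond from C4), present at the saddle point. At the end of this path the imidazole has left the carbon; a shallow tetrahedral adduct on the way is not ruled out at the reference level.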